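The step is drawn as `COC(OC)[C@@H:7]1[CH:11]=[CH:4][CH2:1][CH:6]=[CH:9]1>>COC(OC)[c:7]1[cH:11][cH:4][cH:1][cH:6][cH:9]1.[H][H]`. The step drawn here, read from left to right, is a loss of dihydrogen from a cyclohexa-1,4-diene to an arene. On the left stands a single molecule, `COC(OC)[CH:7]1[CH:11]=[CH:4][CH2:1][CH:6]=[CH:9]1`, a ring of six carbons that carries a dimethoxymethyl group. That group, a carbon with one hydrogen and two methoxy groups, sits on C7, and C7 also bears H7. The other reacting carbon, C1, is a ring methylene carbon with H1 and one unnamed hydrogen. C7 and C1 are linked through C11 and C4 on one side and through C9 and C6 on the other, and the double bonds of the ring are C11-C4 and C6-C9. On the right stand two molecules: `COC(OC)[c:7]1[cH:11][cH:4][cH:1][cH:6][cH:9]1`, a benzene ring with the dimethoxymethyl group on C7, and dihydrogen, `[H][H]`. The new bond is H7-H1, which joins the hydrogen from C7 to the hydrogen from C1. H7-C7 breaks, and C1-H1 breaks. In the product, C7 has three carbon neighbours and no hydrogen, and C1 has two carbon neighbours and one hydrogen. In the benzene ring, C7-C11, C7-C9, C4-C1 and C1-C6 gain double-bond character, and C11-C4 and C6-C9 no longer stand as isolated double bonds. By reaction energy is meant the difference between the separate, relaxed molecules of the two sides; the comparison is of electronic energies in the gas phase; one set of geometries, optimised at B3LYP-D3(BJ)/def2-SVP, serves both levels. At B3LYP/def2-SVP this step's reaction energy is -4.4 kcal/mol; at B3LYP-D3(BJ)/def2-SVP it is -3.0 kcal/mol, a shift of +1.4 kcal/mol. For this class (117 counted steps), the shift has its median at +1.3 kcal/mol; +1.2 kcal/mol to +1.9 kcal/mol holds eight of ten; this step is among those counted and lies inside that span. For a further step of this class, its reaction energy at B3LYP/def2-SVP plus 1.3 kcal/mol stands for the one at B3LYP-D3(BJ)/def2-SVP, with a margin of 0.6 kcal/mol (how far that span reaches from its median); such a margin covers the move from one level to the other and says nothing of the error left at the second. Applied to this step, the rule turns -4.4 kcal/mol into -3.1 kcal/mol (plus 1.3 kcal/mol); the calculation at B3LYP-D3(BJ)/def2-SVP has -3.0 kcal/mol; the difference, 0.1 kcal/mol, is inside the margin.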